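Here is the drawing: `[N-:8]=[N+:2]=[O:3].O=[N+]([O-])[C:6]1=[CH:5]CCC1>>O=[N+]([O-])[C@:6]12CCC[C@H:5]1[N:8]=[N:2][O:3]2`. C6 carries the nitro group. C5 is its neighbour in the five-membered carbon ring and carries one hydrogen. A double bond joins the two. In the other molecule, O3 stands at one end of the chain, N8 at the other, and N2 in the middle. N2 bears the formal plus charge and N8 the formal minus.

Now the bonds. In the product, O3 is bonded to C6 and N8 is bonded to C5. So two bonds form: O3-C6 and N8-C5. C6-C5 drops to a single bond. O3-N2 drops to a single bond as well. C6 keeps its nitro group.

The step drawn here, read from left to right, is a 1,3-dipolar cycloaddition of nitrous oxide to an alkene.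

I fix the geometries next. The saddle point and the minima on both sides were optimised at B3LYP-D3(BJ)/def2-SVP. At the saddle point, the reacting atoms form a ring of five atoms. Every other level is a single point on those geometries.

I have three questions. How high is the barrier at the geometry's own level? What does each other level give for this saddle point? How far does each of those numbers stand from the first one?

I settle the convention before any energy: unless something else is named, barriers are counted from the separated molecules and given in electronic energy, in the gas phase, at B3LYP-D3(BJ)/def2-SVP. The step faces a 23.3 kcal/mol barrier at B3LYP-D3(BJ)/def2-SVP in the gas phase, in electronic energy, above the separated molecules.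

I keep the geometries and take the other levels one by one. The first single point brings a 27.8 kcal/mol barrier at B3LYP/6-31G(d)//B3LYP-D3(BJ)/def2-SVP in the gas phase, in electronic energy, above the separated molecules. Next comes a 23.3 kcal/mol barrier at PBE0-D3(BJ)/def2-SVP//B3LYP-D3(BJ)/def2-SVP in the gas phase, in electronic energy, above the separated molecules. The third single point yields a 26.4 kcal/mol barrier at PBE0-D3(BJ)/def2-TZVP//B3LYP-D3(BJ)/def2-SVP in the gas phase, in electronic energy, above the separated molecules. The fourth brings a 31.7 kcal/mol barrier at ωB97X-D/def2-TZVP//B3LYP-D3(BJ)/def2-SVP in the gas phase, in electronic energy, above the separated molecules.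

Now the other end of the step. Where does the product lie against the two starting molecules? I begin with a reaction energy of -9.9 kcal/mol at B3LYP-D3(BJ)/def2-SVP in the gas phase, in electronic energy, between the separate, relaxed molecules of the two sides. The first single point brings a reaction energy of -7.9 kcal/mol at B3LYP/6-31G(d)//B3LYP-D3(BJ)/def2-SVP in the gas phase, in electronic energy, between the separate, relaxed molecules of the two sides. Next comes a reaction energy of -14.3 kcal/mol at PBE0-D3(BJ)/def2-SVP//B3LYP-D3(BJ)/def2-SVP in the gas phase, in electronic energy, between the separate, relaxed molecules of the two sides. The third single point yields a reaction energy of -11.8 kcal/mol at PBE0-D3(BJ)/def2-TZVP//B3LYP-D3(BJ)/def2-SVP in the gas phase, in electronic energy, between the separate, relaxed molecules of the two sides. The fourth brings a reaction energy of -9.5 kcal/mol at ωB97X-D/def2-TZVP//B3LYP-D3(BJ)/def2-SVP in the gas phase, in electronic energy, between the separate, relaxed molecules of the two sides.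

That leaves my last question. I return to the barriers and keep the same order of levels. In electronic energy in the gas phase, the change from B3LYP-D3(BJ)/def2-SVP to B3LYP/6-31G(d)//B3LYP-D3(BJ)/def2-SVP raises the barrier, counted from the separated molecules, by 4.5 kcal/mol. Next, in electronic energy in the gas phase, the change from B3LYP-D3(BJ)/def2-SVP to PBE0-D3(BJ)/def2-SVP//B3LYP-D3(BJ)/def2-SVP moves the barrier, counted from the separated molecules, by 0.0 kcal/mol: the two values count as about the same. For the third single point, in electronic energy in the gas phase, the change from B3LYP-D3(BJ)/def2-SVP to PBE0-D3(BJ)/def2-TZVP//B3LYP-D3(BJ)/def2-SVP raises the barrier, counted from the separated molecules, by 3.1 kcal/mol. And for the fourth, in electronic energy in the gas phase, the change from B3LYP-D3(BJ)/def2-SVP to ωB97X-D/def2-TZVP//B3LYP-D3(BJ)/def2-SVP raises the barrier, counted from the separated molecules, by 8.4 kcal/mol.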